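Next to the reacting atoms of `C[CH2:8][OH:6].COC(C[C:4](C)=[O:2])OC>>C[CH:8]=[O:6].COC(C[C@H:4](C)[OH:2])OC` sit a methyl group on C8 and, on C4, a methyl group and a methylene group. The step drawn here, read from left to right, is an uncatalysed transfer of two hydrogens from an alcohol to a carbonyl group. The alcohol is ethanol, `C[CH2:8][OH:6]`, whose C8 carries, beside its methyl group, the hydroxyl oxygen O6, the hydrogen H8 and one further hydrogen, while O6 carries H6. The carbonyl partner is the ketone `COC(C[C:4](C)=[O:2])OC`: C4 is double-bonded to O2, and its methylene group is bonded to an acetal carbon that bears two methoxy groups and one hydrogen. H8 passes from C8 to C4: H8-C8 breaks and H8-C4 forms. H6 passes from O6 to O2: O6-H6 breaks and H6-O2 forms. C8-O6 rises to a double bond, giving acetaldehyde, `C[CH:8]=[O:6]`. C4-O2 drops to a single bond, giving the alcohol `COC(C[C@H:4](C)[OH:2])OC`. In this product C4 bears the former H8, the hydroxyl oxygen O2, the methyl group and the methylene group, four different groups, and the drawing gives it one configuration. Every barrier here is an electronic energy at B3LYP-D3(BJ)/def2-SVP; each barrier stands above the separated molecules; nothing was optimised in a solvent model: the gas-phase geometries are kept, and the energy in such a model is computed on them as they are. This step's barrier stands at 23.8 kcal/mol in a conductor-like polarizable continuum model of acetonitrile and at 23.2 kcal/mol in the SMD (solvation model based on density) continuum model of acetonitrile, a shift of -0.6 kcal/mol with the change of model. Taking the 249 counted steps of the class together, the shift of the barrier has -0.8 kcal/mol as its median and -1.0 kcal/mol to -0.5 kcal/mol as the span of eight in ten; this step is one of the counted; it lies within that span. For a further step that belongs to this class, take 0.8 kcal/mol off its barrier in the conductor-like model of acetonitrile to estimate the one in the SMD model of acetonitrile, in most cases within 0.3 kcal/mol, the span's greatest distance from the median; the margin tells how well the one model's barrier can stand in for the other's, nothing on either model's accuracy. For the step at hand, 23.8 kcal/mol less 0.8 kcal/mol gives 23.0 kcal/mol; the barrier computed in the SMD model of acetonitrile is 23.2 kcal/mol, and that leaves 0.2 kcal/mol, inside the margin; without the 0.8 kcal/mol of the rule the gap is 0.6 kcal/mol.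

How often such an estimate holds was counted on some computed cases of the class; for further cases it may hold less often.

On the same geometries the more reliable ωB97M-V/def2-TZVP puts this step's gas-phase barrier 8.9 kcal/mol higher than B3LYP-D3(BJ)/def2-SVP does.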